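Let us start with what the board shows: `Cl[C:1]#[N+:7][N-:4]c1ccccc1.C[C:9]#[CH:8]>>C[c:9]1[n:4](-c2ccccc2)[n:7][c:1](Cl)[cH:8]1`. In `Cl[C:1]#[N+:7][N-:4]c1ccccc1`, chlorine sits on C1 and a phenyl ring on N4. The partner `[CH:8]#[C:9]C` has a hydrogen on C8 and a methyl group on C9. Our second partner, `[CH:8]#[C:9]SC`, keeps the hydrogen on C8 and carries a methylthio group on C9. Reading the drawing, C1-C8 and N4-C9 both form, and the products are `Cc1cc(Cl)nn1-c1ccccc1` and `CSc1cc(Cl)nn1-c1ccccc1`, each with a five-membered ring. We have changed one group, and it stands directly on an atom that gains a bond.

What does that change do to the reaction? The forecaster reasoned that a donor on C9 would push electron density onto C8 and strengthen the contact with the electrophilic C1. It thought both groups would donate toward the triple bond. It argued that sulfur's lone pair would conjugate directly with the triple bond and make the methylthio partner the more nucleophilic one. Sulfur should also ease a partial positive charge developing on C9. The methylthio group might cost something near N4-C9, but the forecaster judged that penalty to be small. The forecaster expected the methylthio member to have the lower barrier, and it guessed a figure for the gap.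

The setting, unless another is named: electronic energy, ωB97M-V/def2-TZVP//B3LYP-D3(BJ)/def2-SVP, the gas phase, with a barrier measured from the separated molecules. The blind forecast that the methylthio member would have the lower barrier holds: the barrier in electronic energy above the separated molecules at ωB97M-V/def2-TZVP//B3LYP-D3(BJ)/def2-SVP in the gas phase for the methyl member, 5.3 kcal/mol, is higher than that for the methylthio member, 3.4 kcal/mol. The blind forecast of 2.0 kcal/mol for the gap by which the methylthio member would lie below the other, both barriers taken in electronic energy above the separated molecules at ωB97M-V/def2-TZVP//B3LYP-D3(BJ)/def2-SVP in the gas phase, came out 0.1 kcal/mol too large, which counts as a hit. Going across the pair, the barrier in electronic energy above the separated molecules at ωB97M-V/def2-TZVP//B3LYP-D3(BJ)/def2-SVP in the gas phase of the methylthio member lies 1.9 kcal/mol below that of the methyl member.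

The change stands on C9. Two distances come next: N4-C9, the new bond at C9, and C1-C8, the new bond at the other carbon of the triple bond. The optimised saddle points show lengths of 2.34 Å for C1-C8 and 2.65 Å for N4-C9 at the transition state of the methyl member, beside lengths of 2.33 Å for C1-C8 and 2.68 Å for N4-C9 at the transition state of the methylthio member. We need one definition for the rest of the board: by bond order is meant the Wiberg bond order in the IAO basis, at B3LYP-D3(BJ)/def2-SVP. The transition state is early in both members. The two members are about the same in the C1-C8 distance, the mean share of their change in bond order that the two forming bonds have made and the synchronicity, all at the transition state.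

Where does the step end? The reaction energy in electronic energy between the separate, relaxed molecules of the two sides at ωB97M-V/def2-TZVP//B3LYP-D3(BJ)/def2-SVP in the gas phase for the methyl member, -115.6 kcal/mol, and that for the methylthio member, -115.9 kcal/mol, are about the same.

One more look at the barriers: the barrier in electronic energy above the separated molecules at B3LYP-D3(BJ)/def2-SVP in the gas phase for the methylthio member, -0.9 kcal/mol, is lower than that for the methyl member, 1.2 kcal/mol.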